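`COC[C:7](COC)=[CH:3][CH2:4][N:2]=[N+:5]=[N-:9]`

Let us start with the two bonds at stake on this board: N9-C7 has to form and N2-C4 has to break. We can read everything else off the structures, so we write the step out in full: `COC[C:7](COC)=[CH:3][CH2:4][N:2]=[N+:5]=[N-:9]>>COC[C:7](COC)([CH:3]=[CH2:4])[N:9]=[N+:5]=[N-:2]`. As drawn, from left to right, this step is a [3,3]-sigmatropic shift of an allylic azide (Winstein rearrangement).

On the left, C4 is a methylene carbon that carries the azide through N2, and the chain runs on from N2 over N5 to N9, the free terminal nitrogen. C4 is joined to C3, a carbon with one hydrogen, and C3 is double-bonded to C7. C7 bears two identical arms, each a methylene with a methoxy group on it. On the right, the same chain hangs from C7 through N9, and now N2 is the free terminal nitrogen. C7 has become a quaternary carbon with four single bonds: the two arms, N9 and C3. C3 and C4 make up a vinyl group, and C4 holds two hydrogens on both sides. The drawn carbon-carbon double bond has moved along the three carbons: C3-C7 drops to a single bond and C4-C3 rises to a double bond. The azide chain stays intact, with N5 in the middle on both sides, and it is turned end for end. N5 carries the formal positive charge in both drawings, while the formal negative charge sits on N9 on the left and on N2 on the right. The methoxy groups stay as drawn on both sides.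

Now we leave the drawing and walk the path with the calculation, and our terms come in here. Throughout, energies are given in electronic energy at B3LYP-D3(BJ)/def2-SVP in the gas phase, unless something else is named, and a barrier is counted from the minimum at the reactant end of the path. Also, bond orders are Wiberg bond orders in the IAO basis.

Take N9-C7 and N2-C4 as the two bonds to watch on the path: at 25% of the stretch of the path in which the bonds change the electronic energy at B3LYP-D3(BJ)/def2-SVP in the gas phase is 16.8 kcal/mol above the minimum at the reactant end of the path, with N9-C7 at 2.38 Å (bond order 0.12), N2-C4 at 1.77 Å (0.68).

Where does the transition state lie? The transition state lies at 50% of the stretch of the path in which the bonds change. How high does it stand? The calculation finds a barrier of 22.1 kcal/mol in electronic energy above the minimum at the reactant end of the path at B3LYP-D3(BJ)/def2-SVP in the gas phase. Next to that number we place a barrier of 25.2 kcal/mol in electronic energy above the minimum at the reactant end of the path at ωB97M-V/def2-TZVP//B3LYP-D3(BJ)/def2-SVP in the gas phase. How far have the two bonds got at that saddle point? The two forming and breaking bonds have made 49% of their change in bond order at the transition state, on average: by that measure (under 40% early, over 60% late) it is central; where it lies on the way, in per cent of the stretch, is another measure.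

Past the transition state we return to the same atoms, N9 with C7 and N2 with C4: at 96% of the stretch of the path in which the bonds change the electronic energy at B3LYP-D3(BJ)/def2-SVP in the gas phase is 9.2 kcal/mol above the minimum at the reactant end of the path, with N9-C7 at 1.59 Å (bond order 0.81), N2-C4 at 2.64 Å (0.05). The point at 96% of that stretch is not the path's end: its energy stands 6.3 kcal/mol above the minimum at the product end of the path. The calculation gives a reaction energy in electronic energy between the minima at the two ends of the path at B3LYP-D3(BJ)/def2-SVP in the gas phase that comes to 2.9 kcal/mol.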